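Which groups sit at the reacting atoms, and how are the atoms joined? The step is drawn as `C[C:6]1(C)[S:7][CH:4]=[CH:5][CH:9]=[C:8]1c1ccc([N+](=O)[O-])cc1>>C[C:6](C)=[C:8](c1ccc([N+](=O)[O-])cc1)/[CH:9]=[CH:5]\[CH:4]=[S:7]`.

As drawn, from left to right, this step is a six-electron ring opening of a 2H-thiopyran, in which the bond from sulfur to the saturated ring carbon breaks, to an open-chain thiocarbonyl compound with a cis middle double bond.

What is the reactant? It is a six-membered ring of one sulfur atom and five carbon atoms, with two double bonds inside it. Two methyl groups sit on C6, the carbon bonded to S7. The ring carbon C8, next to C6, carries a phenyl ring with a nitro group para to that link. C4, C5 and C9 carry one hydrogen each.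

What is the product? It is a single open chain of the same six atoms, in which three double bonds alternate with two single bonds. S7 stands at one end of that chain, as the sulfur of a thiocarbonyl group, and the two methyl groups stand at the other.

Which bonds are gone, and which are new? S7-C6 breaks. No pair of atoms that stood apart in the reactant is bonded in the product. S7-C4 rises to a double bond. C6-C8 rises to a double bond, and C9-C5 rises to a double bond. C8-C9 drops to a single bond, and C5-C4 drops to a single bond.

Where do the groups stand on the new double bonds? C6 bears both methyl groups, and C8, at the other end of C6-C8, bears the nitrophenyl group. C4 bears one hydrogen beside S7.

Each reaction energy is the difference between the reactant and the product, each at its lowest located minimum: what the product side has, less what the reactant side has; the geometries, the harmonic frequencies and the energies all come from one level, B3LYP-D3(BJ)/def2-SVP in the gas phase; in this class one molecule becomes another; 298.15 K, every species an ideal gas at 1 atm. For this step the calculation gives a reaction energy of 15.5 kcal/mol in electronic energy and of 13.0 kcal/mol in free energy: its correction is -2.5 kcal/mol. This correction is made of -0.3 kcal/mol in zero-point energy and thermal enthalpy and -2.2 kcal/mol in the entropy term.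

Taking every class together, over 14,077 computed steps in which one molecule becomes another, none larger than 26 non-hydrogen atoms, the median correction is 0.0 kcal/mol, four in five from -1.7 kcal/mol to +2.8 kcal/mol; so a step of no known class is estimated by its electronic reaction energy unchanged, with 2.8 kcal/mol as the margin.

Among 290 counted steps of this class the median correction is -2.8 kcal/mol; -3.5 kcal/mol to -2.0 kcal/mol holds four in five; this step's own correction lies inside that range. The finer rule puts the reaction energy in free energy of a further step of the class at its electronic reaction energy less 2.8 kcal/mol, margin 0.8 kcal/mol, as far as that range reaches from the median; a margin here is on the correction alone, not on the reaction energy's own accuracy.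

Here the rule by the count of molecules leaves 15.5 kcal/mol as it stands, and the calculation gives 13.0 kcal/mol: a gap of 2.5 kcal/mol, inside that rule's margin of 2.8 kcal/mol. By the class's rule the estimate is 15.5 kcal/mol less 2.8 kcal/mol, or 12.7 kcal/mol: a gap of 0.3 kcal/mol to the computed 13.0 kcal/mol, inside that rule's margin of 0.8 kcal/mol; the nearer estimate is the class's.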